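`CC[C:6](=O)[O:3]/[CH:8]=[N:5]/C1CCC1`

Which groups sit on the reacting atoms? C6 is a carbonyl carbon that carries an ethyl group and is joined to O3. O3 links it to C8, a carbon with one hydrogen, and C8 is double-bonded to N5, which bears a cyclobutyl ring. The step as drawn is `CC[C:6](=O)[O:3]/[CH:8]=[N:5]/C1CCC1>>CC[C:6](=O)[N:5](C1CCC1)[CH:8]=[O:3]`. As drawn, from left to right, this step is a Mumm rearrangement.

Which bonds change? The new bond N5-C6 forms and O3-C6 breaks. In the same step C8-O3 rises to a double bond and C8-N5 drops to a single bond. The drawn product has a propanoyl group and a formyl group on one nitrogen.

What should the step cost? The forecaster pictured the lone pair of N5 attacking C6 through a cyclic arrangement of N5, C8, O3 and C6. It reasoned that this arrangement would align the lone pair poorly with the carbonyl pi system. The forecaster concluded that this poor alignment would make the climb costly. For the whole step, the forecaster reasoned that two carbonyl groups on one nitrogen would be worth more than an ester plus an imine. It expected the exchange of a carbon-nitrogen double bond for a carbon-oxygen double bond to make the step clearly downhill.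

How high is the barrier in the calculation? What follows is electronic energy at ωB97M-V/def2-TZVP on geometries from B3LYP-D3(BJ)/def2-SVP in the gas phase, with each barrier counted from the reactant at its lowest located minimum, wherever nothing else is named. The climb to the saddle point comes out as a 24.9 kcal/mol barrier above the reactant at its lowest located minimum, in electronic energy at ωB97M-V/def2-TZVP//B3LYP-D3(BJ)/def2-SVP in the gas phase. The blind forecast of 31.0 kcal/mol for the barrier in electronic energy above the reactant at its lowest located minimum at ωB97M-V/def2-TZVP//B3LYP-D3(BJ)/def2-SVP in the gas phase came out 6.1 kcal/mol too high.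

Does the starting point of the count matter? A second starting point is the minimum at the reactant end of the path. The same saddle point carries a 20.1 kcal/mol barrier above the minimum at the reactant end of the path, in electronic energy at ωB97M-V/def2-TZVP//B3LYP-D3(BJ)/def2-SVP in the gas phase.

What do other levels give? Level after level on the same structures (the saddle point and the minima on both sides, from B3LYP-D3(BJ)/def2-SVP), the barrier in electronic energy above the reactant at its lowest located minimum in the gas phase reads 23.2 kcal/mol at B3LYP-D3(BJ)/def2-SVP, 22.5 kcal/mol at B3LYP-D3(BJ)/def2-TZVP, 28.3 kcal/mol at M06-2X/6-31G(d), 22.9 kcal/mol at PBE0-D3(BJ)/def2-TZVP and 24.9 kcal/mol at ωB97M-V/def2-TZVP. The geometry's own level serves as the yardstick for three shifts. One keeps the functional: in electronic energy in the gas phase, the change from B3LYP-D3(BJ)/def2-SVP to B3LYP-D3(BJ)/def2-TZVP//B3LYP-D3(BJ)/def2-SVP moves the barrier, counted from the reactant at its lowest located minimum, by 0.7 kcal/mol: the two values count as about the same. A change of functional comes next: in electronic energy in the gas phase, the change from B3LYP-D3(BJ)/def2-SVP to PBE0-D3(BJ)/def2-TZVP//B3LYP-D3(BJ)/def2-SVP moves the barrier, counted from the reactant at its lowest located minimum, by 0.3 kcal/mol: the two values count as about the same. Finally, in electronic energy in the gas phase, the change from B3LYP-D3(BJ)/def2-SVP to M06-2X/6-31G(d)//B3LYP-D3(BJ)/def2-SVP raises the barrier, counted from the reactant at its lowest located minimum, by 5.1 kcal/mol.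

Where does the step lead? The step has a reaction energy of -12.2 kcal/mol between the reactant and the product, each at its lowest located minimum, in electronic energy at ωB97M-V/def2-TZVP//B3LYP-D3(BJ)/def2-SVP in the gas phase. The blind forecast of -18.0 kcal/mol for the reaction energy in electronic energy between the reactant and the product, each at its lowest located minimum at ωB97M-V/def2-TZVP//B3LYP-D3(BJ)/def2-SVP in the gas phase came out 5.8 kcal/mol too low. The path itself shows a reaction energy of -16.0 kcal/mol between the minima at the two ends of the path, in electronic energy at ωB97M-V/def2-TZVP//B3LYP-D3(BJ)/def2-SVP in the gas phase. The same path has a reaction energy of -18.4 kcal/mol between the minima at the two ends of the path, in electronic energy at B3LYP-D3(BJ)/def2-SVP in the gas phase.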